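I start with the drawing and commit to what it shows. The ketene `O=[C:8]=[CH:7]Br` carries a bromine on C7. C7 is double-bonded to C8, and C8 carries the ketene oxygen. The aldehyde `C1CC1[CH:4]=[O:5]` carries a cyclopropyl group on C4, and C4 is double-bonded to O5. So bromine and cyclopropyl stand on the two carbons that have to meet.

Now I write the whole change: `O=[C:8]=[CH:7]Br.C1CC1[CH:4]=[O:5]>>O=[C:8]1[C@@H:7](Br)[C@@H:4](C2CC2)[O:5]1`. C7-C4 forms. C8-O5 forms. That makes two new bonds. C7-C8 drops to a single bond, and C4-O5 drops to a single bond. I follow the new ring around: C8, O5, C4, C7, and back to C8. The product is a four-membered lactone. The ketene oxygen stays outside the ring as the carbonyl oxygen. C7 keeps its bromine and one hydrogen. C4 keeps its cyclopropyl group and one hydrogen.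

Here is the fork. The list of bonds is common to both paths. The two paths go by the names of their products: the cis lactone `O=C1O[C@H](C2CC2)[C@@H]1Br` and the trans lactone `O=C1O[C@@H](C2CC2)[C@@H]1Br`. I fix the question now: which of the two has the lower barrier, and by how much?

What should the structures alone suggest? The forecaster reasoned that the trans approach would keep bromine and the cyclopropyl group on opposite sides. It reasoned that the cis approach would force the two groups toward each other across the forming C7-C4 bond, and that this should raise the barrier. The forecaster expected that the trans lactone path would have the lower barrier. It also guessed a figure for the gap between the two barriers.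

Barriers are counted from the separated molecules; unless something else is named they are given in electronic energy, in the gas phase, at ωB97M-V/def2-TZVP//B3LYP-D3(BJ)/def2-SVP. The blind forecast that the trans lactone path would have the lower barrier holds: the barrier in electronic energy above the separated molecules at ωB97M-V/def2-TZVP//B3LYP-D3(BJ)/def2-SVP in the gas phase on the cis lactone path, 20.3 kcal/mol, is higher than that on the trans lactone path, 17.4 kcal/mol. On the size of the gap, the blind forecast of 1.5 kcal/mol for the gap by which the trans lactone path would lie below the other, both barriers taken in electronic energy above the separated molecules at ωB97M-V/def2-TZVP//B3LYP-D3(BJ)/def2-SVP in the gas phase, came out 1.4 kcal/mol too small, which counts as a hit.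

I set the two computed barriers side by side. In the calculation, the barrier in electronic energy above the separated molecules at ωB97M-V/def2-TZVP//B3LYP-D3(BJ)/def2-SVP in the gas phase of the trans lactone path lies 2.9 kcal/mol below that of the cis lactone path. The trans lactone path is favoured over the cis lactone path, of the paths computed.

Next I turn to the products: the reaction energy in electronic energy between the separate, relaxed molecules of the two sides at ωB97M-V/def2-TZVP//B3LYP-D3(BJ)/def2-SVP in the gas phase on the cis lactone path, -34.0 kcal/mol, and that on the trans lactone path, -34.4 kcal/mol, are about the same.

Now I go to the transition states, one path at a time. I take the cis lactone path. Its optimised structure has C7-C4 at 2.38 Å and C8-O5 at 1.69 Å at the transition state of the cis lactone path. I move to the trans lactone path. Its optimised structure has C7-C4 at 2.42 Å and C8-O5 at 1.61 Å at the transition state of the trans lactone path.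

I compare them bond by bond. The carbon-carbon bond comes up for comparison here. C7-C4 at the transition state of the trans lactone path, 2.42 Å, is longer than that bond at the transition state of the cis lactone path, 2.38 Å. Then I take the carbon-oxygen bond. C8-O5 at the transition state of the trans lactone path, 1.61 Å, is shorter than that bond at the transition state of the cis lactone path, 1.69 Å.

Lengths alone leave one thing open, and I want a measure of progress. The bond orders are of Wiberg's kind, in the IAO basis, at B3LYP-D3(BJ)/def2-SVP. How far have the two forming bonds come on each path? The two paths are about the same in the mean share of their change in bond order that the two forming bonds have made and the synchronicity, all at the transition state. I stay with the trans lactone path and set its two forming bonds against each other. C8-O5 is further along than C7-C4 at the transition state of the trans lactone path.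

The method of the geometries has its own pair of barriers, and I look at those too. The barrier in electronic energy above the separated molecules at B3LYP-D3(BJ)/def2-SVP in the gas phase on the cis lactone path, 16.0 kcal/mol, is higher than that on the trans lactone path, 13.1 kcal/mol.

One question remains. Does the C8-O5 distance go along with the barrier here?

In this pair the lower barrier in electronic energy above the separated molecules at ωB97M-V/def2-TZVP//B3LYP-D3(BJ)/def2-SVP in the gas phase goes with the shorter C8-O5 distance at the transition state.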